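`[CH:6]#[N+:9][O-:3].FC(F)(F)Oc1ccc([C:7]#[N:2])cc1>>FC(F)(F)Oc1ccc(-[c:7]2[o:3][n:9][cH:6][n:2]2)cc1`

`Cl[C:6]#[N+:9][O-:3].FC(F)(F)Oc1ccc([C:7]#[N:2])cc1>>FC(F)(F)Oc1ccc(-[c:7]2[o:3][n:9][c:6](Cl)[n:2]2)cc1`

Read from left to right, both reactions drawn here are of one class: each is a 1,3-dipolar cycloaddition of a nitrile oxide to a cyano group.

Both reactions share one partner: a benzene ring with a cyano group, C7 triple-bonded to N2, on one carbon and a trifluoromethoxy group on the carbon para to it. The hydrogen member and the chloro member each pair this molecule with a nitrile oxide, a three-atom chain in which C6 is triple-bonded to N9, N9 carries a formal positive charge, and O3, bonded to N9, carries a formal negative charge. The same two bonds form in both members: C6-N2 joins the carbon end of the nitrile oxide to the cyano nitrogen, and O3-C7 joins its oxygen end to the cyano carbon. No bond breaks as drawn. C6-N9 and N2-C7, triple bonds in the reactants, are drawn as double bonds in the products. Each product is a five-membered ring running C7, O3, N9, C6, N2, with one oxygen and two nitrogen atoms and no formal charges; C7 remains bonded to the benzene ring, which keeps its trifluoromethoxy group. The one group that is changed stands on C6: the hydrogen member has a hydrogen atom there, the chloro member a chlorine atom. This group therefore sits directly on an atom that gains a bond, and in each product it remains on C6, the ring carbon between N9 and N2.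

The kind of energy and the medium stay the same throughout: electronic energy, in the gas phase; at 1.0 kcal/mol or less a gap counts as too close to call; a barrier means, for both members, the height above the separated molecules; no structure is optimised anew for either level: the geometries are those of B3LYP-D3(BJ)/def2-SVP. For the hydrogen member the barrier at B3LYP/def2-SVP is 15.8 kcal/mol, for the chloro member it is 11.3 kcal/mol; the chloro member's is the lower by 4.5 kcal/mol. At B3LYP-D3(BJ)/def2-SVP the barrier is 11.8 kcal/mol for the hydrogen member and 6.5 kcal/mol for the chloro member; the chloro member's is the lower by 5.3 kcal/mol. Going from B3LYP/def2-SVP to B3LYP-D3(BJ)/def2-SVP, the barrier of the hydrogen member moves by -4.0 kcal/mol, that of the chloro member by -4.8 kcal/mol: the gap (the chloro member's barrier less the hydrogen member's) goes from -4.5 kcal/mol to -5.3 kcal/mol and so moves by 0.8 kcal/mol. Among 60 counted pairs that 45 reactions of the class form, 4.8 kcal/mol is the median size of a barrier's move and 0.5 kcal/mol that of a gap's; eight of ten gaps move by 0.8 kcal/mol or less; 44 of the pairs have a gap that is called at B3LYP/def2-SVP: at B3LYP-D3(BJ)/def2-SVP the order is kept in 41 of these, turned round in none and too close to call in 3; this pair is one of those counted. Turning to a further pair of the class, the gap at B3LYP-D3(BJ)/def2-SVP is estimated as the gap at B3LYP/def2-SVP, plus or minus 0.8 kcal/mol in eight cases of ten; the barriers themselves move at least twice as far: 4.8 kcal/mol in the median against 0.5 kcal/mol; what is counted is how the change of level carries through a pair, not the error of either level. The gap of this pair moves by 0.8 kcal/mol, which lies within the 0.8 kcal/mol of eight in ten; the chloro member has the lower barrier at B3LYP/def2-SVP and at B3LYP-D3(BJ)/def2-SVP alike: the order holds.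

How often such an estimate holds was counted on some computed cases of the class; for further cases it may hold less often.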